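How high is the barrier of this step, when I keep meeting several numbers for one saddle point?

Let us begin with the drawing, and then take the numbers one at a time: `C1CC[S:7]C1.CC[CH:4](CC)[Br:1]>>CC[CH:4](CC)[S+:7]1CCCC1.[Br-:1]`. The sulfide `C1CC[S:7]C1` is a five-membered ring of four carbons and one sulfur. S7 sits between two ring methylene groups. C4 carries Br1, one hydrogen and two ethyl groups. Reading across the arrow, S7-C4 forms and C4-Br1 breaks. The right side holds a positive charge on S7 and a free bromide.

The step drawn here, read from left to right, is a bimolecular alkylation of a sulfide by an alkyl halide to a sulfonium salt.

Two things are open for you now. In which kind of energy is the height of the saddle point counted? And from which starting point is it counted?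

Let us fix a footing for the count: what follows is electronic energy at ωB97M-V/def2-TZVP on geometries from B3LYP-D3(BJ)/ma-def2-SVP (with p functions on hydrogen) in a conductor-like polarizable continuum model of acetonitrile wherever nothing else is named, with each barrier counted from the separated molecules; the geometries were optimised in that medium too. On that footing the calculation finds a barrier in electronic energy above the separated molecules at ωB97M-V/def2-TZVP//B3LYP-D3(BJ)/ma-def2-SVP (with p functions on hydrogen) in a conductor-like polarizable continuum model of acetonitrile that comes to 16.8 kcal/mol.

Now walk along the kinds of energy, one at a time. Zero-point energy is the vibrational energy that a molecule keeps even at absolute zero. With that term included, the step has a barrier in electronic energy with zero-point energy above the separated molecules at ωB97M-V/def2-TZVP//B3LYP-D3(BJ)/ma-def2-SVP (with p functions on hydrogen) in a conductor-like polarizable continuum model of acetonitrile that comes to 16.7 kcal/mol. Enthalpy is the next kind, and here the step shows a barrier in enthalpy above the separated molecules at ωB97M-V/def2-TZVP//B3LYP-D3(BJ)/ma-def2-SVP (with p functions on hydrogen) in a conductor-like polarizable continuum model of acetonitrile that comes to 17.0 kcal/mol. Free energy comes next, with a barrier in free energy (harmonic, 1 atm) above the separated molecules at ωB97M-V/def2-TZVP//B3LYP-D3(BJ)/ma-def2-SVP (with p functions on hydrogen) in a conductor-like polarizable continuum model of acetonitrile that comes to 27.4 kcal/mol. Treating the low modes differently, the step has a barrier in free energy (low modes after Grimme, 1 atm) above the separated molecules at ωB97M-V/def2-TZVP//B3LYP-D3(BJ)/ma-def2-SVP (with p functions on hydrogen) in a conductor-like polarizable continuum model of acetonitrile that comes to 28.8 kcal/mol. The standard state is the last thing on our way. Under the harmonic treatment, the step then shows a barrier in free energy (harmonic, 1 M) above the separated molecules at ωB97M-V/def2-TZVP//B3LYP-D3(BJ)/ma-def2-SVP (with p functions on hydrogen) in a conductor-like polarizable continuum model of acetonitrile that comes to 25.5 kcal/mol. With the low-mode treatment, the step has a barrier in free energy (low modes after Grimme, 1 M) above the separated molecules at ωB97M-V/def2-TZVP//B3LYP-D3(BJ)/ma-def2-SVP (with p functions on hydrogen) in a conductor-like polarizable continuum model of acetonitrile that comes to 26.9 kcal/mol.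

So far every count began at the separated molecules. The two partners also form a complex, and that minimum at the reactant end of the path is a starting point of its own. What does the saddle point look like from there? The calculation places it at a barrier in electronic energy above the complex of the two partners at ωB97M-V/def2-TZVP//B3LYP-D3(BJ)/ma-def2-SVP (with p functions on hydrogen) in a conductor-like polarizable continuum model of acetonitrile that comes to 21.2 kcal/mol. The free-energy count from this zero has a barrier in free energy (low modes after Grimme, 1 M) above the complex of the two partners at ωB97M-V/def2-TZVP//B3LYP-D3(BJ)/ma-def2-SVP (with p functions on hydrogen) in a conductor-like polarizable continuum model of acetonitrile that comes to 20.6 kcal/mol.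

How far apart do the two zeros lie? Counted from the complex of the two partners the barrier in electronic energy at B3LYP-D3(BJ)/ma-def2-SVP (with p functions on hydrogen) in a conductor-like polarizable continuum model of acetonitrile is 5.6 kcal/mol higher than counted from the separated molecules. Keep basis-set superposition in mind: with a double-zeta basis, partners that sit close use each other's basis functions, so the complex and the saddle point both come out a few kcal/mol too low relative to the separated molecules.

Where, then, does the step lead?

The step shows a reaction energy in electronic energy between the minima at the two ends of the path at B3LYP-D3(BJ)/ma-def2-SVP (with p functions on hydrogen) in a conductor-like polarizable continuum model of acetonitrile that comes to -4.8 kcal/mol.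

It also has a reaction energy in electronic energy between the minima at the two ends of the path at ωB97M-V/def2-TZVP//B3LYP-D3(BJ)/ma-def2-SVP (with p functions on hydrogen) in a conductor-like polarizable continuum model of acetonitrile that comes to -4.6 kcal/mol.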